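`CC(=O)c1ccc(/[N:1]=[CH:5]/[CH:3]=[N+:9]=[N-:2])cc1`

Which bonds have to be made and which broken among N1, C5, C3, N9 and N2? You read that off the two sides of the step: `CC(=O)c1ccc(/[N:1]=[CH:5]/[CH:3]=[N+:9]=[N-:2])cc1>>CC(=O)c1ccc(-[n:1]2[cH:5][cH:3][n:9][n:2]2)cc1`. As drawn, from left to right, this step is a ring closure of an alpha-diazoimine to a 1,2,3-triazole.

Start on the left. What do you have there? You have an open chain hanging from a benzene ring, and that ring carries an acetyl group para to the chain. N1 is the chain atom bound to the benzene ring, and it is double-bonded to C5. C5 bears one hydrogen and is singly bonded to C3, which also bears one hydrogen. C3 is double-bonded to N9, and N9 is double-bonded to N2, the end of the chain. N9 carries a formal plus charge and N2 a formal minus charge.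

Now the right side. What is the product? It is a neutral five-membered ring of N1, C5, C3, N9 and N2, with the acetyl-bearing benzene ring as its substituent on N1. The new bond is N1-N2, and it closes the ring. Which bond is gone? As drawn, none. In a Kekulé drawing of the ring, N1-C5 and C3-N9 drop to single bonds and C5-C3 rises to a double bond. You now find N1 bonded to three atoms: C5, N2 and a carbon of the benzene ring.

The geometries come from B3LYP-D3(BJ)/def2-SVP and stay the same at both levels; the energies are electronic, in the gas phase; by reaction energy is meant the difference between the minima at the two ends of the path. This step's reaction energy is -17.2 kcal/mol at B3LYP-D3(BJ)/def2-SVP and -22.1 kcal/mol at ωB97M-V/def2-TZVP; the shift is -4.9 kcal/mol. Over 38 counted steps of this class, the shift has its median at -5.1 kcal/mol; -5.4 kcal/mol to -4.7 kcal/mol holds eight of ten; this step, one of those counted, lies inside that span. On a further step of the class, the estimate of the reaction energy at ωB97M-V/def2-TZVP is the value at B3LYP-D3(BJ)/def2-SVP less 5.1 kcal/mol; 0.4 kcal/mol is the margin, as far as that span reaches from the median; it is the shift's spread that the margin measures: how near either level comes to the true value is another matter. Worked on this step, -17.2 kcal/mol less 5.1 kcal/mol makes -22.3 kcal/mol; at ωB97M-V/def2-TZVP the calculation gives -22.1 kcal/mol; the two values lie 0.2 kcal/mol apart, inside the margin.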